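Which bonds change when these two molecules join, `[CH:3]#[N+:5][O-:1].C/[N:2]=[CH:6]/CC(F)(F)F>>C[N:2]1[CH:3]=[N:5][O:1][C@@H:6]1CC(F)(F)F`?

The ring of atoms in which the bonds change has five members: O1, N5 and C3 from one molecule, N2 and C6 from the other. The step drawn here, read from left to right, is a 1,3-dipolar cycloaddition of a nitrile oxide to an imine. On the left, the nitrile oxide has a hydrogen on C3 and two formal charges, positive on N5 and negative on O1. The imine has a methyl group on N2, and C6 carries a hydrogen and a methylene group that bears a trifluoromethyl group. On the right stands one molecule, a five-membered ring of one oxygen, two nitrogens and two carbons, with no formal charges. Two bonds are new on this side: C3-N2 forms between the carbon end of the nitrile oxide and the imine nitrogen, and O1-C6 forms between the oxygen end of the nitrile oxide and the imine carbon. No bond is gone outright from the drawing. N2-C6, the double bond of the imine, drops to a single bond. C3-N5, a triple bond in the nitrile oxide, is a double bond in the ring. C6 is a stereocentre in the product, drawn as one configuration.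

Each reaction energy is the difference between the separate, relaxed molecules of the two sides: what the product side has, less what the reactant side has; everything here is at B3LYP-D3(BJ)/def2-SVP in the gas phase, the geometries and harmonic frequencies too; throughout this class two molecules become one. The correction of this step is +5.3 kcal/mol: its reaction energy is -40.8 kcal/mol in electronic energy and -35.5 kcal/mol with zero-point energy. Every vibration keeps some energy even at absolute zero, its zero-point energy; where two molecules join, part of their translation and rotation turns into new vibrations, which add to the product side's zero-point energy. Over 22,029 computed steps of every class in which two molecules become one (up to 28 non-hydrogen atoms), +4.5 kcal/mol is the median correction, and from +3.4 kcal/mol to +5.6 kcal/mol lie four in five; a step of an unknown class can go by this: add 4.5 kcal/mol to its electronic reaction energy, give or take 1.1 kcal/mol. That count is mostly of cycloadditions, though, and a whole class of any kind can lie outside its margin. Set apart as this class, 74 counted steps show a median correction of +4.1 kcal/mol, with +3.5 kcal/mol to +5.0 kcal/mol for four in five; the step told here stands over that range. For a further step of the class: add 4.1 kcal/mol to its electronic reaction energy to obtain the one with zero-point energy; margin 0.9 kcal/mol, as far as that range reaches from the median; the margins told here describe the correction's spread, not the reaction energy's accuracy. This step by the coarser rule: -36.3 kcal/mol, against -35.5 kcal/mol from the calculation, a gap of 0.8 kcal/mol, inside that rule's margin of 1.1 kcal/mol. Worked with the class's median, -40.8 kcal/mol plus 4.1 kcal/mol comes to -36.7 kcal/mol, 1.2 kcal/mol from the computed -35.5 kcal/mol, outside the class's margin of 0.9 kcal/mol; the nearer estimate is the coarser one.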